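On the left of `CC[CH2:1][C:4]1([N+:7](C)(C)[O-:2])CCC1>>CC[CH:1]=[C:4]1CCC1.C[N:7](C)[OH:2]`, the groups at the reacting atoms can be read off directly. C4 is a carbon of a four-membered carbon ring; beyond its two ring neighbours it carries N7 and a propyl chain, attached through C1. N7 bears a formal positive charge, two methyl groups and O2, and O2 bears a formal negative charge. The reactant `CC[CH2:1][C:4]1([N+:7](C)(C)[O-:2])CCC1` is a tertiary amine oxide. C1 is the methylene carbon of the chain next to C4; it bears an ethyl group and two hydrogens, one of them named H1.

The step drawn here, read from left to right, is a Cope elimination.

As drawn, O2 takes H1 from C1: the H1-O2 bond forms and the H1-C1 bond breaks. In the same step, C4-N7 breaks. C1-C4 rises to a double bond, and two molecules result. The alkene `CC[CH:1]=[C:4]1CCC1` has this new double bond between C1, which now bears the ethyl group and one hydrogen, and the ring carbon C4, which now bears carbon neighbours alone. The other product, `C[N:7](C)[OH:2]`, is dimethylhydroxylamine: O2 now bears the former H1, and N7 is formally neutral.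

The class here is one where one molecule passes through the saddle point; the barriers stand above the reactant at its lowest located minimum, and B3LYP-D3(BJ)/def2-SVP supplied energies, geometries and harmonic frequencies, for an ideal gas at 298.15 K and 1 atm. The Gibbs free energy of activation is the electronic barrier plus the changes in zero-point energy and thermal enthalpy, plus the entropy term, which is minus the temperature times the change in entropy. This step's barrier: 22.5 kcal/mol in electronic energy, 16.9 kcal/mol in free energy; the correction is -5.6 kcal/mol. -1.4 kcal/mol is the entropy term by itself: translation and nearly all rotation of the single molecule carry through to the saddle point unchanged. In the 86 steps counted for this class the median correction is -4.5 kcal/mol, four in five from -5.5 kcal/mol to -3.5 kcal/mol; this step's correction lies under that range. Take 4.5 kcal/mol off a further step's electronic barrier to estimate its barrier in free energy; of the class's counted steps at least four in five lay within the margin, 1.0 kcal/mol. Here: 18.0 kcal/mol with the median correction, 16.9 kcal/mol by the calculation: 1.1 kcal/mol apart, outside the margin. With the geometries unchanged, a better level, ωB97M-V/def2-TZVP, gives this step an electronic barrier of 32.1 kcal/mol.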